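`CS(=O)(=O)[C-:7]([N+:2](C)=[CH2:9])[C:1](C1CC1)=[O:4]`

Start with the drawing. C7 carries the negative charge, and it holds a methanesulfonyl group, the carbonyl carbon C1 and N2. C1 bears a cyclopropyl ring and is double-bonded to the oxygen O4. N2 carries the positive charge and a methyl group, and it is double-bonded to the methylene end C9. The step is drawn as `CS(=O)(=O)[C-:7]([N+:2](C)=[CH2:9])[C:1](C1CC1)=[O:4]>>CS(=O)(=O)[C:7]1=[C:1](C2CC2)[O:4][CH2:9][N:2]1C`. The step drawn here, read from left to right, is a ring closure of an acyl azomethine ylide to a 4-oxazoline.

C9-O4 forms, and this closes a five-membered ring of C7, C1, O4, C9 and N2. In the drawn product, N2-C9 drops to a single bond, C1-O4 drops to a single bond, and C7-C1 rises to a double bond. The saddle point of this step and the minima on both sides were optimised at B3LYP-D3(BJ)/def2-SVP, and the other levels are single points on those structures. How high is the barrier to closing this ring? What does each of the other levels give, and how far does each differ from the level of the optimisation?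

Here the level is B3LYP-D3(BJ)/def2-SVP in the gas phase, energies are told in electronic energy and a barrier is measured from the reactant at its lowest located minimum, save where something else is named. The calculation finds a barrier that comes to 3.3 kcal/mol in electronic energy above the reactant at its lowest located minimum at B3LYP-D3(BJ)/def2-SVP in the gas phase. The first single point on these structures yields a barrier that comes to 2.2 kcal/mol in electronic energy above the reactant at its lowest located minimum at B3LYP-D3(BJ)/6-31G(d)//B3LYP-D3(BJ)/def2-SVP in the gas phase. The second single point yields a barrier that comes to 1.4 kcal/mol in electronic energy above the reactant at its lowest located minimum at B3LYP/6-31G(d)//B3LYP-D3(BJ)/def2-SVP in the gas phase.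

Now the whole step, from the open ylide to the closed ring. The optimisation level gives a -9.9 kcal/mol reaction energy in electronic energy between the reactant and the product, each at its lowest located minimum at B3LYP-D3(BJ)/def2-SVP in the gas phase. The first single point brings a -12.0 kcal/mol reaction energy in electronic energy between the reactant and the product, each at its lowest located minimum at B3LYP-D3(BJ)/6-31G(d)//B3LYP-D3(BJ)/def2-SVP in the gas phase. The second brings a -13.5 kcal/mol reaction energy in electronic energy between the reactant and the product, each at its lowest located minimum at B3LYP/6-31G(d)//B3LYP-D3(BJ)/def2-SVP in the gas phase.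

Back to the barrier, and to the size of each shift, taking the levels in the same order. For the first single point, going from B3LYP-D3(BJ)/def2-SVP to B3LYP-D3(BJ)/6-31G(d)//B3LYP-D3(BJ)/def2-SVP, in electronic energy in the gas phase, lowers the barrier, counted from the reactant at its lowest located minimum, by 1.1 kcal/mol. For the second, going from B3LYP-D3(BJ)/def2-SVP to B3LYP/6-31G(d)//B3LYP-D3(BJ)/def2-SVP, in electronic energy in the gas phase, lowers the barrier, counted from the reactant at its lowest located minimum, by 1.9 kcal/mol.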